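I begin with the drawing: `N#Cc1ccc([C@H:3]2[CH2:7][CH:5]=[N:1]2)cc1>>N#Cc1ccc(/[CH:3]=[N:1]\[CH:5]=[CH2:7])cc1`. I start with the left side. The reactant holds a four-membered ring. Going round it, I meet C3, C7, C5 and N1. C3 carries one hydrogen and a benzene ring, and that benzene ring has a cyano group at the opposite position. C3 is the one stereocentre as drawn, and it is bonded to N1 and to C7. C7 is a methylene carbon: two hydrogens, with C3 and C5 as its neighbours. C5 has one hydrogen and sits between C7 and N1. N1 has no hydrogen and is double-bonded to C5.

Now the right side. The ring is gone and I read an open chain. The benzene ring stands on C3, C3 is double-bonded to N1, N1 is single-bonded to C5, and C5 is double-bonded to C7. C7 is now a methylene end. No partner comes in and nothing leaves, so this is one molecule turning into an isomer.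

I list the changes. C7-C3 breaks. C7-C5 rises to a double bond. N1-C3 rises to a double bond. C5-N1 drops to a single bond. No atom gains a new neighbour. The cyano group and the benzene ring hold no bond on this list.

The step drawn here, read from left to right, is a four-electron ring opening of a 1-azetine.

I settle my terms and move on. The level is B3LYP-D3(BJ)/def2-SVP in the gas phase and the energies are given in electronic energy, unless something else is named; a barrier is counted from the minimum at the reactant end of the path. By bond order is meant the Wiberg bond order in the IAO basis.

How many stages does the path have? The path has a single stage. Where does the transition state lie? The transition state comes at 43% of the stretch of the path in which the bonds change, and judged by how far the bond changes have come, the transition state is central. How high is that transition state? In the calculation the climb comes out as a 34.2 kcal/mol barrier in electronic energy above the minimum at the reactant end of the path at B3LYP-D3(BJ)/def2-SVP in the gas phase. Beside it stands a 39.0 kcal/mol barrier in electronic energy above the minimum at the reactant end of the path at ωB97M-V/def2-TZVP//B3LYP-D3(BJ)/def2-SVP in the gas phase.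

And the breaking bond: where on the stretch does it reach its midpoint? C7-C3 is half changed at 45% of the stretch of the path in which the bonds change.

I keep my eye on C7-C3. At 51% of the stretch of the path in which the bonds change the electronic energy at B3LYP-D3(BJ)/def2-SVP in the gas phase is 33.0 kcal/mol above the minimum at the reactant end of the path, with C7-C3 at 2.23 Å (bond order 0.41).

I stay with C3 and C7. At 98% of that stretch the energy is 6.8 kcal/mol, with C7-C3 at 2.65 Å (bond order 0.09). The point at 98% of that stretch is not the path's end: its energy stands 13.2 kcal/mol above the minimum at the product end of the path. The calculation gives a reaction energy of -6.4 kcal/mol in electronic energy between the minima at the two ends of the path at B3LYP-D3(BJ)/def2-SVP in the gas phase.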